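`CCC[C:3]#[N+:7][S-:9].CS[C:8](C)=[CH2:2]>>CCC[C:3]1=[N:7][S:9][C@@:8](C)(SC)[CH2:2]1`

`CCC[C:3]#[N+:7][S-:9].C[C:8](C)=[CH2:2]>>CCC[C:3]1=[N:7][S:9][C:8](C)(C)[CH2:2]1`

One class holds both reactions shown: taken from left to right as drawn, either one is a 1,3-dipolar cycloaddition of a nitrile sulfide to an alkene.

The single change between the two structures is the group on C8: the methylthio member carries a methylthio group there, the methyl member a methyl group. On the left-hand side of each reaction stand two molecules. One is the same nitrile sulfide in both: a propyl chain on C3, C3 triply bonded to N7, and N7, with a formal positive charge, bonded to S9, with a formal negative charge. The other is an alkene whose methylene end, C2, is double-bonded to C8, and C8 also bears a methyl group in addition to the changed group. On the right-hand side of each stands one molecule, with a five-membered ring of C3, N7, S9, C8 and C2. In both reactions the new bonds are C3-C2 and S9-C8. C2-C8 drops to a single bond, C3-N7 is drawn double on the right-hand side, and N7 and S9 carry no formal charge there. No bond is broken: each pair of atoms bonded on the left-hand side remains bonded on the right. The changed group stands directly on C8, an atom whose bonds change: on the left at the alkene carbon, on the right at the ring carbon bonded to S9 and C2.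

For both members the reaction energy is taken between the separate, relaxed molecules of the two sides, right-hand side less left-hand side; reaction energies are ranked with their signs, the more negative being the lower, and not ranked at 1.0 kcal/mol or less apart; reactants and products keep the structures optimised at B3LYP-D3(BJ)/def2-SVP, at whichever level their energy is computed; the four reaction energies are electronic energies, computed for the gas phase. The reaction energies at B3LYP/def2-SVP are -33.4 kcal/mol (the methylthio member) and -33.2 kcal/mol (the methyl member); neither is named as the lower, since 0.2 kcal/mol is too close to call. For the reaction energy at B3LYP-D3(BJ)/def2-SVP the calculation returns -44.7 kcal/mol for the methylthio member and -42.9 kcal/mol for the methyl member; the methylthio member's reaction energy is the lower of the two, by 1.8 kcal/mol. Subtracting the methylthio member's reaction energy from the methyl member's gives the energy of a formal exchange: the methyl member's reaction forwards, the methylthio member's backwards. The methylthio member's reaction energy shifts by -11.3 kcal/mol between B3LYP/def2-SVP and B3LYP-D3(BJ)/def2-SVP; the methyl member's shifts by -9.7 kcal/mol; the difference reads +0.2 kcal/mol at B3LYP/def2-SVP and +1.8 kcal/mol at B3LYP-D3(BJ)/def2-SVP and so changes by 1.6 kcal/mol. For 1,143 counted pairs from 638 reactions of the class, the median shift of a reaction energy is 10.1 kcal/mol in size, the median change of a difference 0.8 kcal/mol; eight in ten differences change by 1.9 kcal/mol or less; a lower member can be named at B3LYP/def2-SVP in 887 pairs: at B3LYP-D3(BJ)/def2-SVP the same member is lower in 799, the other in 6, and the call is too close in 82; this pair is one of the pairs counted for the class. If a further pair from the class is to be judged, the difference at B3LYP-D3(BJ)/def2-SVP can be put equal to the one at B3LYP/def2-SVP, a rule that is off by 1.9 kcal/mol or less eight times out of ten; in 799 of the 887 ranked pairs the lower member stays the same; a difference changes by 0.8 kcal/mol in the median, a reaction energy on its own shifts by 10.1 kcal/mol: at least twice as much; the accuracy of either level is not what these counts test. For this pair the rule is off by 1.6 kcal/mol, a miss within the 1.9 kcal/mol that covers eight pairs in ten; and a ranking is possible at B3LYP-D3(BJ)/def2-SVP (the methylthio member lower) but not at B3LYP/def2-SVP.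

How often such an estimate holds was counted on some computed cases of the class; for further cases it may hold less often.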